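`NO[CH:4](N)[OH:9].[H]/[N:1]=[N:7]\[H]`

Two bonds have to be made, N1-H4 and N7-H9, and two have to be broken, C4-H4 and O9-H9. The reaction is `NO[CH:4](N)[OH:9].[H]/[N:1]=[N:7]\[H]>>NO[C:4](N)=[O:9].[NH2:7][NH2:1]`. In `NO[CH:4](N)[OH:9]` the carbon C4 carries four different neighbours: the hydrogen H4, the hydroxyl oxygen O9 with its hydrogen H9, an amino group and the oxygen of an aminooxy group. The second molecule, `[H]/[N:1]=[N:7]\[H]`, is a pair of doubly bonded nitrogen atoms, each with one hydrogen. H4 passes from C4 to N1 and H9 passes from O9 to N7. With both hydrogens gone, C4-O9 rises to a double bond, which gives `NO[C:4](N)=[O:9]`. With both hydrogens received, N7-N1 drops to a single bond, which gives `[NH2:7][NH2:1]`. At the saddle point the reacting atoms form a ring of six: C4, H4, N1, N7, H9 and O9.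

The structures say which atoms change partners; they are silent on the energy. How high does the saddle point lie above the two separate molecules? What energy separates the two sides of the equation? And how does each number depend on the level at which it is evaluated? A convention is needed before any energy is quoted: barriers are counted from the separated molecules; unless something else is named they are given in electronic energy, in the gas phase, at B3LYP-D3(BJ)/def2-SVP. The saddle point and the minima on both sides were optimised at that level, and every other level enters as a single point on those geometries.

At the geometry's own level the transfer of the two hydrogens has a barrier in electronic energy above the separated molecules at B3LYP-D3(BJ)/def2-SVP in the gas phase that comes to 13.4 kcal/mol. The products are reached with a reaction energy in electronic energy between the separate, relaxed molecules of the two sides at B3LYP-D3(BJ)/def2-SVP in the gas phase that comes to -39.8 kcal/mol.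

The next level keeps the basis set and leaves out the dispersion term. Here the calculation finds a barrier in electronic energy above the separated molecules at B3LYP/def2-SVP//B3LYP-D3(BJ)/def2-SVP in the gas phase that comes to 17.5 kcal/mol. As for the difference, set against B3LYP-D3(BJ)/def2-SVP, B3LYP/def2-SVP//B3LYP-D3(BJ)/def2-SVP raises the barrier, counted from the separated molecules, by 4.1 kcal/mol, both in electronic energy in the gas phase. The two sides of the equation are separated by a reaction energy in electronic energy between the separate, relaxed molecules of the two sides at B3LYP/def2-SVP//B3LYP-D3(BJ)/def2-SVP in the gas phase that comes to -40.0 kcal/mol.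

The two remaining levels share another basis set. The first of them yields a barrier in electronic energy above the separated molecules at M06-2X/def2-TZVP//B3LYP-D3(BJ)/def2-SVP in the gas phase that comes to 27.9 kcal/mol. In comparison, set against B3LYP-D3(BJ)/def2-SVP, M06-2X/def2-TZVP//B3LYP-D3(BJ)/def2-SVP raises the barrier, counted from the separated molecules, by 14.5 kcal/mol, both in electronic energy in the gas phase. The accompanying value for the whole step is a reaction energy in electronic energy between the separate, relaxed molecules of the two sides at M06-2X/def2-TZVP//B3LYP-D3(BJ)/def2-SVP in the gas phase that comes to -37.7 kcal/mol.

The last level assigns to the same step a reaction energy in electronic energy between the separate, relaxed molecules of the two sides at ωB97M-V/def2-TZVP//B3LYP-D3(BJ)/def2-SVP in the gas phase that comes to -37.7 kcal/mol. For the saddle point it returns a barrier in electronic energy above the separated molecules at ωB97M-V/def2-TZVP//B3LYP-D3(BJ)/def2-SVP in the gas phase that comes to 28.3 kcal/mol. Here set against B3LYP-D3(BJ)/def2-SVP, ωB97M-V/def2-TZVP//B3LYP-D3(BJ)/def2-SVP raises the barrier, counted from the separated molecules, by 14.9 kcal/mol, both in electronic energy in the gas phase.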